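`C/[N+:10]([CH2-:9])=[CH:6]/[C:4](C)=[O:3].C[C:1]#[C:8]Br`

Which bonds have to be made and broken here, among C6-C1, C9-C8 and C1-C8? The reaction as drawn is `C/[N+:10]([CH2-:9])=[CH:6]/[C:4](C)=[O:3].C[C:1]#[C:8]Br>>C[N:10]1[CH2:9][C:8](Br)=[C:1](C)[C@H:6]1[C:4](C)=[O:3]`.

The step drawn here, read from left to right, is a 1,3-dipolar cycloaddition of an azomethine ylide to an alkyne.

What does the ylide bring to the reaction? Its reacting unit is the three-atom chain C9, N10, C6. C9 is a methylene carbon with a formal negative charge. N10 carries the formal positive charge and a methyl group, and it is joined to C9 by a single bond and to C6 by a double bond. C6 bears one hydrogen and is bonded to C4, the carbonyl carbon of an acetyl group. That group consists of C4, its double-bonded oxygen O3 and a methyl group.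

What does the alkyne bring? Its reacting unit is the carbon-carbon triple bond C1-C8. C1 bears a methyl group, and C8 bears a bromine atom.

Which way round do the two partners join, and what becomes of the bonds? As drawn, C6-C1 forms between the carbon with the acetyl group and the carbon with the methyl group. C9-C8 forms between the methylene carbon and the carbon with the bromine atom. C1-C8 drops to a double bond, C6-N10 drops to a single bond, and no bond breaks as drawn.

What is new in the product? The two new bonds close a five-membered ring of N10, C9, C8, C1 and C6. N10 is now a neutral ring nitrogen that keeps its methyl group, and C6 is a stereocentre, drawn with one configuration.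

The geometries come from B3LYP-D3(BJ)/def2-SVP; the barriers, electronic energies in the gas phase, count from the separated molecules. This step's barrier reads 3.0 kcal/mol at B3LYP-D3(BJ)/def2-SVP and 5.6 kcal/mol at B3LYP-D3(BJ)/def2-TZVP, a move by +2.6 kcal/mol. Among the 49 steps of its class computed alike the median move is +2.6 kcal/mol; between +2.1 kcal/mol and +3.0 kcal/mol lie eight of ten: this step lies inside that span. Add the class's median to a barrier at B3LYP-D3(BJ)/def2-SVP: in eight of ten or more of these steps the sum lay within 0.5 kcal/mol of the barrier at B3LYP-D3(BJ)/def2-TZVP; on a next step of the class allow for as much. Tried on this step: 5.6 kcal/mol expected, 5.6 kcal/mol found at B3LYP-D3(BJ)/def2-TZVP: off by 0.0 kcal/mol, inside the allowance.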